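In `C[C:1](C)=[C:2]=O.c1csc([C:4]#[CH:7])c1>>C[C:1]1(C)[C:2](=O)[C:4](c2cccs2)=[CH:7]1` the bonds to be made are C1-C7 and C2-C4, and none is to be broken. The step drawn here, read from left to right, is a [2+2] cycloaddition of a ketene with an alkyne to a cyclobutenone. The molecule on the left is dimethylketene, whose cumulated chain runs from C1 through C2 to the oxygen. C1 bears two methyl groups and no hydrogen, and it is doubly bonded to C2. C2 is doubly bonded to C1 and to the oxygen and bears no further substituent. The molecule on the right is a terminal alkyne with a thiophene ring at one end. C4 bears that ring, attached through the ring carbon next to sulfur, and C7 bears one hydrogen. The thiophene ring has five members, four carbons and one sulfur, and none of its bonds appears among those that change. The pairing as drawn joins the carbonyl carbon C2 to the thiophene-bearing C4, and the dimethyl-bearing C1 to the hydrogen-bearing C7. C1-C2 drops to a single bond, and the double bond from C2 to the oxygen stands in the product as drawn. C4-C7, a triple bond in the alkyne, is a double bond in the product. New in the product is a four-membered ring of carbon atoms, in which C1 is a saturated ring carbon carrying both methyl groups and C2 is a ketone carbon bonded to C1 and C4. C4 now carries the thiophene ring on the ring double bond, and C7 keeps its hydrogen. Barriers from the separated molecules, in electronic energy, in the gas phase, on geometries optimised at B3LYP-D3(BJ)/def2-SVP. -7.1 kcal/mol: by so much this step's barrier moves from B3LYP/def2-SVP, 30.0 kcal/mol, to B3LYP-D3(BJ)/def2-SVP, 22.9 kcal/mol. The 33 steps of its class computed alike show -6.1 kcal/mol in the median for that change, eight of ten between -8.1 kcal/mol and -4.7 kcal/mol: this step lies inside that span. What to allow for on a next step of this class computed alike: 2.0 kcal/mol around the barrier at B3LYP/def2-SVP with the class's median added, as in eight of ten or more of these steps. On this step itself 30.0 kcal/mol with the median added gives 23.9 kcal/mol, 1.0 kcal/mol from the 22.9 kcal/mol at B3LYP-D3(BJ)/def2-SVP: within that allowance; without the median added the miss is 7.1 kcal/mol; this step is one of the 33 steps counted.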